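Notes to self on one step, as drawn: `CCC[C:9]1([S@@:6](C)=[O:7])CC[CH2:5]1>>CCC[C:9]1=[CH:5]CC1.C[S:6][OH:7]`.

The forecaster thought first of a single move, with O7 plucking H5 from C5 and S6 leaving C9. As drawn, from left to right, this step is a sulfoxide syn elimination.

Reading the drawing before anything else: C9 and C5 are neighbours in a four-membered carbon ring. C9 carries the propyl group and the sulfur, and S6 also bears a methyl group and O7. As drawn, H5-O7 forms, while H5-C5 and C9-S6 break, C5-C9 rises to a double bond, and S6-O7 drops to a single bond. The ring stays in `CCCC1=CCC1`, and the sulfur leaves as `CSO`.

Now the forecaster's route to a barrier. The forecaster reasoned that losing sulfur from the fully substituted C9 should make the step easier. It reasoned that the trisubstituted alkene should help as well. Against that, the forecaster argued that a new double bond inside a four-membered ring should cost energy. The forecaster concluded that these effects would roughly offset, and it guessed a barrier from that balance.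

For the geometry, the forecaster expected H5 to sit roughly midway between C5 and O7. The forecaster judged that bond making and bond breaking would be balanced, and it concluded that the transition state would be central.

Now the calculation, energies to begin with. For everything from here on, the setting, unless another is named: enthalpy, M06-2X/def2-TZVP//B3LYP-D3(BJ)/def2-SVP, the gas phase, with a barrier measured from the reactant at its lowest located minimum. Getting from `CCCC1([S@@](C)=O)CCC1` to the saddle point takes a 34.2 kcal/mol barrier at M06-2X/def2-TZVP//B3LYP-D3(BJ)/def2-SVP in the gas phase, in enthalpy, above the reactant at its lowest located minimum. The blind forecast of 27.0 kcal/mol for the barrier in enthalpy above the reactant at its lowest located minimum at M06-2X/def2-TZVP//B3LYP-D3(BJ)/def2-SVP in the gas phase was 7.2 kcal/mol too low. The step as a whole carries a reaction energy of 18.7 kcal/mol at M06-2X/def2-TZVP//B3LYP-D3(BJ)/def2-SVP in the gas phase, in enthalpy, between the separate, relaxed molecules of the two sides.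

Next, the saddle point itself. It has a single imaginary frequency of 1022i cm-1. In that motion, H5-O7 makes up 53% of the stretching of the three forming and breaking bonds in the imaginary mode, H5-C5 makes up 46% of the stretching of the three forming and breaking bonds in the imaginary mode, and C9-S6 makes up 0% of the stretching of the three forming and breaking bonds in the imaginary mode. The four atoms of the syn arrangement sit with an angle H5-C5-C9-S6 of -2° at the transition state.

Then the hydrogen, taking the carbon side to begin with. The reacting molecule starts with H5-C5 at 1.10 Å at the reactant end of the path. The optimised structure has H5-C5 at 1.32 Å at the transition state. The forecast of 1.35 Å for H5-C5 was 0.03 Å too long, which counts as a hit. On the oxygen side, the same structure has H5-O7 at 1.28 Å. The forecast of 1.30 Å for H5-O7 was 0.02 Å too long, which counts as a hit. The sulfenic acid ends up with H5-O7 at 0.98 Å at the product end of the path. For the carbon-sulfur bond, the path runs from C9-S6 at 1.89 Å at the reactant end of the path to C9-S6 at 2.56 Å at the transition state.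

Charges and bond orders come next, and bond orders are Wiberg bond orders in the IAO basis and charges are IAO charges, at B3LYP-D3(BJ)/def2-SVP. Sulfur goes from a charge of 1.01 e on S6 at the reactant end of the path to a charge of 0.57 e on S6 at the transition state. Oxygen goes from a charge of -0.88 e on O7 at the reactant end of the path to a charge of -0.69 e on O7 at the transition state. The ring carbon that loses sulfur goes from a charge of -0.09 e on C9 at the reactant end of the path to a charge of 0.06 e on C9 at the transition state.

The saddle point carries an H5-O7 bond order of 0.40, an H5-C5 bond order of 0.48 and a C9-S6 bond order of 0.32. The bond order of H5-C5 at the transition state, 0.48, is larger than that of C9-S6, 0.32. The ring bond that becomes the alkene stands at a C5-C9 bond order of 1.32 at the transition state.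

How far has each bond come? H5-O7 stands at 49% of its change in bond order, and H5-C5 stands at 51% of its change in bond order. H5-C5 and H5-O7 are about equally far along at the transition state, and along the path H5-C5 and H5-O7 change together. C9-S6 stands at 60% of its change in bond order at the transition state. On average the three forming and breaking bonds stand at 53% of their change in bond order. On the look of the saddle point: the blind forecast that the transition state would be central holds: this is a central transition state.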